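Notes to self, the pair as drawn: `FC(F)[C@@H:1]([O:2][CH:3]=[CH2:6])[CH:5]=[CH2:4]>>FC(F)/[CH:1]=[CH:5]\[CH2:4][CH2:6][CH:3]=[O:2]` and `c1cc([C@@H:1]([O:2][CH:3]=[CH2:6])[CH:5]=[CH2:4])ccn1>>c1cc(/[CH:1]=[CH:5]\[CH2:4][CH2:6][CH:3]=[O:2])ccn1`. Taken from left to right as drawn, the one reaction is a Claisen-type [3,3]-sigmatropic rearrangement of an allyl vinyl or allyl aryl ether, sulfide or amine and so is the other.

One change between the two: the difluoromethyl member has a difluoromethyl group where the 4-pyridyl member has a 4-pyridyl group, a six-membered ring with one nitrogen, attached through the ring carbon opposite that nitrogen. On the left-hand side of each reaction stands an ether: O2 joins C1 to C3, C3 is double-bonded to C6, and C1 also bears a vinyl unit, C5 double-bonded to C4. On the right-hand side stands an open-chain aldehyde: C3 is the carbonyl carbon, O2 its oxygen, and a chain runs from C3 through C6 and C4 to C5, which is double-bonded to C1. The bond changes are the same for both members. C6-C4 is a new bond. O2-C1 is lost. C3-O2 rises to a double bond, and C1-C5 rises to a double bond. C6-C3 drops to a single bond, and C5-C4 drops to a single bond. The changed group sits directly on C1 on both sides, on an atom whose bonds change: on the left C1 carries O2, and on the right C1 is the alkene carbon at the end of the chain.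

Neither the kind of energy nor the medium changes: each number is an electronic reaction energy in the gas phase; right-hand side less left-hand side, taken between the reactant and the product, each at its lowest located minimum: that is either member's reaction energy; lower means more negative or less positive, and a lower member is named only where the two differ by more than 1.0 kcal/mol; at neither level is a structure relaxed again: reactants and products stand as optimised at B3LYP-D3(BJ)/def2-SVP.

The reaction energies at B3LYP/def2-SVP are -19.2 kcal/mol (the difluoromethyl member) and -20.4 kcal/mol (the 4-pyridyl member); the two differ by 1.2 kcal/mol, with the 4-pyridyl member the lower.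

Taken at B3LYP-D3(BJ)/def2-SVP, the reaction energy is -19.7 kcal/mol in the difluoromethyl member's case and -18.9 kcal/mol in the 4-pyridyl member's: a difference of 0.8 kcal/mol, too close to call.

The difference, the 4-pyridyl member's reaction energy less the difluoromethyl member's, is itself a reaction energy: that of a formal exchange, the 4-pyridyl member's reaction run forwards and the difluoromethyl member's run backwards.

The step from B3LYP/def2-SVP to B3LYP-D3(BJ)/def2-SVP changes the reaction energy of the difluoromethyl member by -0.5 kcal/mol and that of the 4-pyridyl member by +1.5 kcal/mol; the difference between the two changes by 2.0 kcal/mol, from -1.2 kcal/mol to +0.8 kcal/mol.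

In this class, where 1,479 pairs of 1,517 reactions are counted, this change of level shifts a reaction energy by 1.5 kcal/mol and the difference within a pair by 0.7 kcal/mol, median sizes; in eight pairs out of ten the difference changes by at most 1.5 kcal/mol; ranking is possible at B3LYP/def2-SVP for 1,088 pairs: at B3LYP-D3(BJ)/def2-SVP the ranking comes out the same in 931, opposite in 5, too close to call in 152; this pair was itself counted.

If a further pair from the class is to be judged, the difference at B3LYP-D3(BJ)/def2-SVP can be put equal to the one at B3LYP/def2-SVP, a rule that is off by 1.5 kcal/mol or less eight times out of ten; the ranking is kept in 931 of 1,088 ranked pairs; the 0.7 kcal/mol of a difference compares with 1.5 kcal/mol for a reaction energy on its own: at least double; whether either level is right in itself, these counts do not say.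

Carried over unchanged, this pair's difference would be off by 2.0 kcal/mol, outside the 1.5 kcal/mol allowed; the 4-pyridyl member lies lower at B3LYP/def2-SVP, while at B3LYP-D3(BJ)/def2-SVP no lower member can be named.

How often such an estimate holds was counted on some computed cases of the class; for further cases it may hold less often.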